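`CC(=O)C[C:2](=O)[CH2:5][CH3:3]`

Notes on the bonds to make and break among C2, C3, C5 and H3, read off the step as drawn: `CC(=O)C[C:2](=O)[CH2:5][CH3:3]>>CC(=O)C[CH:2]=O.[CH2:3]=[CH2:5]`. The bonds that change in this step: a carbon-hydrogen bond forms, a carbon-carbon bond breaks, a carbon-hydrogen bond breaks and a carbon-carbon single bond becomes a double bond; the members of its class, steps that start from one molecule, drawn from two public data sets and recomputed here, share this pattern. For the class it counts which bonds change and which of them share an atom, nothing else in the molecule; no member has more than 10 non-hydrogen atoms.

The reactant is an open chain of six carbons with two ketone groups, and one methylene links the two carbonyl carbons. C2 is one of those carbonyl carbons: it bears its oxygen, the linking methylene on one side and an ethyl group on the other. The other carbonyl carbon carries a methyl group. In the ethyl group, C5 is the methylene, with two hydrogens and its bond to C2, and C3 is the terminal methyl, with H3 and two other hydrogens. H3 has to pass from C3 to C2: C3-H3 breaks and C2-H3 forms. C5-C2 breaks in the same step, and C5-C3 rises to a double bond. At the saddle point the reacting atoms C2, C5, C3 and H3 make a ring of four atoms. One molecule goes in and two come out: ethene, made of C3 and C5 with two hydrogens on each, and a keto aldehyde in which C2 bears the former H3 in place of the ethyl group.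

Counted from the minimum at the reactant end of the path: electronic energies, gas phase, geometries from B3LYP-D3(BJ)/def2-SVP throughout. This step's barrier is 87.2 kcal/mol at B3LYP-D3(BJ)/def2-SVP and 87.5 kcal/mol at ωB97M-V/def2-TZVP: it moves by +0.3 kcal/mol. In its class, 309 steps computed alike, the same change comes to +2.7 kcal/mol in the median and to between +0.1 kcal/mol and +5.4 kcal/mol in eight of ten: this step lies inside that span. What to allow for on a next step of this class computed alike: 2.7 kcal/mol around the barrier at B3LYP-D3(BJ)/def2-SVP with the class's median added, as in eight of ten or more of these steps. Left as it stands, this step's 87.2 kcal/mol at B3LYP-D3(BJ)/def2-SVP lies 0.3 kcal/mol from its barrier at ωB97M-V/def2-TZVP; the sum with the median, 89.9 kcal/mol, is 2.4 kcal/mol off, within the allowance; for this one step adding the median widens the miss. The 309 steps counted include this step.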